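What sits on the reacting atoms of `Br[C:3]([CH:2]=[CH2:8])=[CH2:6].N#C[C:9](C#N)=[CH2:4]>>N#C[C:9]1(C#N)[CH2:8][CH:2]=[C:3](Br)[CH2:6][CH2:4]1`? On one side a bromine stands on C3, which lies next to the methylene end C6. C8, the other methylene end, is joined through C2 to C3 and carries no group. On the other side, C9 bears two cyano groups and C4 is a bare methylene end. Two bonds form, C8-C9 and C6-C4. C2-C3 rises to a double bond, and C8-C2, C3-C6 and C9-C4 drop to a single bond. A ring of six atoms closes.

As drawn, from left to right, this step is a Diels-Alder reaction.

How high should the climb be? The forecaster reasoned that two cyano groups on one carbon would make this alkene very electron poor. The forecaster expected a large interaction with the highest occupied orbital of the diene. The forecaster judged that the bromine would perturb the diene only slightly. The barrier was expected to stand clearly below that of butadiene with ethylene.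

What should the whole step release? The forecaster reasoned that two pi bonds would become two sigma bonds in a six-membered ring. It thought the cyano groups would reduce the gain slightly because they would lose conjugation with the alkene.

Which number stands for the barrier? Throughout, unless the sentence names something else, read every energy as electronic energy at ωB97M-V/def2-TZVP on geometries from B3LYP-D3(BJ)/def2-SVP in the gas phase and every barrier as measured from the separated molecules. For the climb to the saddle point, the calculation finds a barrier that comes to 13.9 kcal/mol in electronic energy above the separated molecules at ωB97M-V/def2-TZVP//B3LYP-D3(BJ)/def2-SVP in the gas phase. As to the height of this climb, the blind forecast of 14.0 kcal/mol for the barrier in electronic energy above the separated molecules at ωB97M-V/def2-TZVP//B3LYP-D3(BJ)/def2-SVP in the gas phase came out 0.1 kcal/mol too high, which counts as a hit.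

From where is the climb counted? The two partners also form a complex at the reactant end of the path, and that minimum is a starting point of its own. Counted from this complex, the computed climb is a barrier that comes to 16.9 kcal/mol in electronic energy above the complex of the two partners at ωB97M-V/def2-TZVP//B3LYP-D3(BJ)/def2-SVP in the gas phase. The same two starting points can also be compared on the method used for the geometries. Counted from the complex of the two partners the barrier in electronic energy at B3LYP-D3(BJ)/def2-SVP in the gas phase is 4.4 kcal/mol higher than counted from the separated molecules. One caution: in a basis of this size each partner borrows the other's basis functions once the two are close, which lowers the complex and the transition state by a few kcal/mol against the separated molecules (basis-set superposition).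

What happens when the geometries stay fixed and the method changes? On the geometries optimised at B3LYP-D3(BJ)/def2-SVP, the saddle point's and those of the minima on both sides, the barrier in electronic energy above the separated molecules in the gas phase comes to 6.4 kcal/mol at B3LYP-D3(BJ)/def2-SVP, 14.3 kcal/mol at B3LYP/6-31G(d), 5.7 kcal/mol at B3LYP-D3(BJ)/6-31G(d) and 13.9 kcal/mol at ωB97M-V/def2-TZVP. In one case, going from B3LYP-D3(BJ)/def2-SVP to B3LYP/6-31G(d)//B3LYP-D3(BJ)/def2-SVP, in electronic energy in the gas phase, raises the barrier, counted from the separated molecules, by 7.9 kcal/mol. In the other case, going from B3LYP-D3(BJ)/def2-SVP to B3LYP-D3(BJ)/6-31G(d)//B3LYP-D3(BJ)/def2-SVP, in electronic energy in the gas phase, moves the barrier, counted from the separated molecules, by 0.7 kcal/mol: the two values count as about the same.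

Where does the step lead? The path ends in the ring `N#CC1(C#N)CC=C(Br)CC1`. The step ends with a reaction energy of -38.8 kcal/mol in electronic energy between the minima at the two ends of the path at ωB97M-V/def2-TZVP//B3LYP-D3(BJ)/def2-SVP in the gas phase. The path also carries a reaction energy of -34.6 kcal/mol in electronic energy between the minima at the two ends of the path at B3LYP-D3(BJ)/def2-SVP in the gas phase. The calculation reports a reaction energy of -48.0 kcal/mol in electronic energy between the separate, relaxed molecules of the two sides at ωB97M-V/def2-TZVP//B3LYP-D3(BJ)/def2-SVP in the gas phase. The blind forecast of -40.0 kcal/mol for the reaction energy in electronic energy between the separate, relaxed molecules of the two sides at ωB97M-V/def2-TZVP//B3LYP-D3(BJ)/def2-SVP in the gas phase came out 8.0 kcal/mol too high.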